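Let us start with what stands on the board. The reactant is `Brc1ccc([C@@H:9]([O:2][CH:8]=[CH2:3])[CH:5]=[CH2:4])cc1`. C9 is the busy carbon: it carries the para-bromophenyl ring, the oxygen O2, and the vinyl group made of C5 and C4. On the other side of O2 sits a second vinyl group, C8 and C3. The product is `Brc1ccc(/[CH:9]=[CH:5]/[CH2:4][CH2:3][CH:8]=[O:2])cc1`, an aldehyde with the aryl ring now attached to an alkene.

Comparing the two drawings, we see that C3-C4 forms and O2-C9 breaks. C8-O2 rises to a double bond, and so does C9-C5. C3-C8 drops to a single bond, and C5-C4 does likewise. The reacting atoms C3, C8, O2, C9, C5 and C4 make a ring of six at the transition state, and the path we follow here is the boat.

What would one expect from the structures alone? The forecaster reasoned that the aryl group on C9 would stabilise whatever character develops at that carbon as its bond to oxygen weakens. It reasoned that the cleavage would also bring the new alkene into conjugation with the ring. The cleavage of the carbon-oxygen bond was therefore expected to run in front of the carbon-carbon bond formation. Both changes were still expected to pass through a single cyclic transition state, so no intermediate should appear. For the barrier, the forecaster argued that the aryl group should bring it down somewhat, while the boat shape should cost something again through eclipsing and poorer alignment. Weighing a stretched old bond against an unmade new one, the forecaster judged that the transition state would sit around the middle of the bond changes.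

Now we walk the path. Two conventions before any number: barriers are counted from the minimum at the reactant end of the path; unless something else is named they are given in electronic energy, in the gas phase, at B3LYP-D3(BJ)/def2-SVP, and bond orders are Wiberg bond orders in the IAO basis.

We look at the top of the climb, and there at the carbon-carbon contact and the carbon-oxygen link: 40% into the stretch of the path in which the bonds change, the electronic energy at B3LYP-D3(BJ)/def2-SVP in the gas phase stands at 26.5 kcal/mol above the minimum at the reactant end of the path; C3-C4 is 2.62 Å long (bond order 0.21), O2-C9 is 2.02 Å long (0.35). For the height of the saddle point the calculation gives a barrier of 26.5 kcal/mol in electronic energy above the minimum at the reactant end of the path at B3LYP-D3(BJ)/def2-SVP in the gas phase. On the same geometry a second method yields a barrier of 34.2 kcal/mol in electronic energy above the minimum at the reactant end of the path at ωB97M-V/def2-TZVP//B3LYP-D3(BJ)/def2-SVP in the gas phase. On the height, the blind forecast of 30.0 kcal/mol for the barrier in electronic energy above the minimum at the reactant end of the path at B3LYP-D3(BJ)/def2-SVP in the gas phase was 3.5 kcal/mol too high.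

Where does this saddle point stand among the bond changes? The blind forecast that the transition state would be central holds: judged by how far the bond changes have come, the transition state is central.

Which of the two bonds moves when? O2-C9 reaches half of its change at 31% of the stretch of the path in which the bonds change, whereas C3-C4 reaches half of its change at 64% of that stretch. As to the sequence, the blind forecast that O2-C9 would change before C3-C4 along the path holds: along the path C3-C4 lags behind O2-C9.

And is there a pause anywhere between them? The forecast that the path would run in one stage holds: along the path the bonds change in one stage.

What remains is the product end, where we ask how close C3 and C4 have come and what is left between O2 and C9: 98% into the stretch of the path in which the bonds change, the electronic energy at B3LYP-D3(BJ)/def2-SVP in the gas phase stands at 3.3 kcal/mol below the minimum at the reactant end of the path; C3-C4 is 1.70 Å long (bond order 0.90), O2-C9 is 2.48 Å long (0.02).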